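The bonds to be made and broken can be read from the reaction `CS[CH:8]=[C:5]=O.CO[C:9](OC)=[CH2:4]>>CO[C:9]1(OC)[C:5](=O)[C@H:8](SC)[CH2:4]1`. Two bonds form, C8-C4 and C5-C9, and none breaks. C8-C5 drops to a single bond, and C9-C4 drops to a single bond. The left-hand reactant is a ketene: C5 is doubly bonded to oxygen and also doubly bonded to C8, and C8 carries one hydrogen and the methylthio group. The right-hand reactant is a ketene acetal: C9 carries two methoxy groups and a double bond to C4, a methylene end with two hydrogens. Each reactant therefore brings one carbon-carbon double bond to the reaction, and these two double bonds are the ones that change. The carbon-oxygen double bond at C5 stands unchanged in the product, where it is the ketone. The sulfur atom and the methoxy oxygens also keep their bonds as drawn.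

The connectivity of the product fixes the pairing of the ends: C5 is joined to C9, the carbon bearing two oxygens, and C8 is joined to the methylene carbon C4. Walking from C9 to C5, on to C8, on to C4 and back to C9 traces a four-membered ring, so the product is a cyclobutanone. C5 and C8 come from the ketene, and C4 and C9 from the ketene acetal, so each reactant supplies two ring atoms. In the product, C5 is the ring carbonyl carbon, C9 holds both methoxy groups, C4 is the ring methylene, and C8 holds its hydrogen and the methylthio group and is a stereocentre as drawn. No fragment leaves, and the product is a one-to-one adduct. How high is the barrier on the way to this ring?

Energies are electronic, at B3LYP-D3(BJ)/def2-SVP; the barrier is counted from the complex of the two partners; each number in a solvent rests on single points at the gas-phase geometries and is set against the gas phase; 0.5 kcal/mol or less counts as about the same. The calculation finds a barrier of 27.6 kcal/mol in the gas phase for this step. With the conductor-like model, acetonitrile lowers the barrier by 2.1 kcal/mol; toluene lowers it by 1.1 kcal/mol. With SMD, acetonitrile lowers the barrier by 1.8 kcal/mol; toluene lowers it by 0.7 kcal/mol. Which of the two continuum models is used, the conductor-like one or SMD, moves the barrier by no more than 0.5 kcal/mol for either solvent. By charge is meant the IAO charge. The labelled atoms are C8 and C5 of the ketene and C4 and C9 of the ketene acetal, where C8-C4 and C5-C9 form and C8-C5 and C9-C4 drop to single bonds. Signs aside, the labelled atoms bear 0.51 e less charge at the transition state than at the reactant end of the path. In every 100 steps computed alike whose labelled atoms bear over 0.10 e less charge, signs aside, at the transition state, acetonitrile in the conductor-like model lowers the barrier in 31, raises it in 33 and leaves it about the same in 36: this step belongs to the 31 with the lower barrier; in SMD acetonitrile lowers this step's barrier.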